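`[C-:3]#[O+:6].N/[C:5](=N/O)[NH:8]O`

Three nitrogens sit on C5, the reacting carbon of the larger molecule: an amino group, a nitrogen joined by a double bond and carrying a hydroxyl group, and N8, which bears a hydroxyl group and one hydrogen. The other molecule is carbon monoxide, and the step is drawn as `[C-:3]#[O+:6].N/[C:5](=N/O)[NH:8]O>>N/[C:5](=N/O)[C:3](=[O:6])[NH:8]O`.

What changes in this step is this: a carbon-carbon bond forms, a carbon-nitrogen bond forms, a carbon-nitrogen bond breaks and a carbon-oxygen triple bond becomes a double bond; the class of this step holds steps that start from two molecules, taken from a public data set and computed anew, that share one pattern of such changes with it. The class takes in which changing bonds share an atom and leaves out all else in a structure; in size the members go up to 10 non-hydrogen atoms.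

The smaller molecule, `[C-:3]#[O+:6]`, has two heavy atoms, with a formal negative charge on C3 and a formal positive charge on O6. The larger one, `N/[C:5](=N/O)[NH:8]O`, is a guanidine with hydroxyl groups on two of its three nitrogens, and it carries no formal charges. C5 and N8 are neighbours there, joined by a single bond, and this is the bond that breaks: N8-C5 is lost. C3-C5 forms and N8-C3 forms, which places C3 between the two former neighbours. C3-O6 is a triple bond on the left of the arrow and a double bond on the right, and the drawing on the right has no formal charges. At the saddle point C3, C5 and N8 form a ring of three atoms, and O6 lies outside it. The product has a new carbonyl group at C3, bonded to C5 on one side and on the other to N8, which bears its hydroxyl group and one hydrogen.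

B3LYP-D3(BJ)/def2-SVP for energies, geometries and harmonic frequencies alike, ideal gases at 298.15 K and 1 atm each; in this class two molecules meet at the saddle point, and barriers count from the separated molecules. The Gibbs free energy of activation is the electronic barrier plus the changes in zero-point energy and thermal enthalpy, plus the entropy term, which is minus the temperature times the change in entropy. For this step the calculation gives 55.0 kcal/mol in electronic energy and 65.6 kcal/mol in free energy: its correction is +10.6 kcal/mol. Taken alone the entropy term amounts to +11.4 kcal/mol; joining two freely moving molecules into one unit at the saddle point trades translation and rotation for vibration. 66 steps of the class are counted: their median correction is +10.5 kcal/mol, and four of five run from +9.5 kcal/mol to +11.4 kcal/mol; this step's correction lies inside that range. An estimate for a further step of the class: its electronic barrier and 10.5 kcal/mol on top, give or take 1.0 kcal/mol; at least four counted steps in five bear that out. 55.0 kcal/mol plus 10.5 kcal/mol makes 65.5 kcal/mol; computed: 65.6 kcal/mol; the gap, 0.1 kcal/mol, lies inside the margin. With the geometries unchanged, a better level, ωB97M-V/def2-TZVP, gives this step an electronic barrier of 66.2 kcal/mol.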